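Which groups sit at the reacting atoms of `C[C:4]1=[CH:9][C@H:3]2[CH2:2][CH2:5][C@@H:6]1[C:8](C#N)=[C:1]2C`? C3 and C6 each carry one hydrogen, and each is drawn with a configuration. These two carbons join the three bridges of the bicyclic frame. One bridge is C2 and C5, a pair of methylene groups. Next to C3 stand C1, with a methyl group, and C9, with a hydrogen. Next to C6 stand C8, with a cyano group, and C4, with a methyl group.

What stands on the other side of the arrow? The step as drawn is `C[C:4]1=[CH:9][C@H:3]2[CH2:2][CH2:5][C@@H:6]1[C:8](C#N)=[C:1]2C>>C[c:4]1[cH:6][c:8](C#N)[c:1](C)[cH:3][cH:9]1.[CH2:5]=[CH2:2]`. The products are `Cc1ccc(C)c(C#N)c1`, a benzene ring carrying a cyano group and two methyl groups, and `C=C`, which is ethene. As drawn, from left to right, this step is a retro-Diels-Alder loss of an alkene from a bicyclooctadiene to an arene.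

Which bonds are gone? Two bonds break, C3-C2 and C6-C5, and these are the links that tie the methylene pair to the frame.

Which bonds are new? No pair of atoms is newly joined. C5-C2 rises to a double bond in ethene.

What becomes of the drawn double bonds? C9-C4 and C8-C1 are the double bonds of the reactant, and on the product side they stand in the benzene ring with C3-C9, C3-C1, C4-C6 and C6-C8.

Both levels are run on one set of geometries, from B3LYP-D3(BJ)/def2-SVP; each reaction energy is taken between the separate, relaxed molecules of the two sides; all energies are electronic energies in the gas phase. The reaction energy of this step is -3.5 kcal/mol at B3LYP/def2-SVP, 3.9 kcal/mol at B3LYP-D3(BJ)/def2-SVP: the reaction energy shifts by +7.4 kcal/mol; so the reaction energy changes sign with the level. Over 149 counted steps of this class, the shift has its median at +8.0 kcal/mol; +7.2 kcal/mol to +9.4 kcal/mol holds eight of ten; this step is among those counted and lies inside that span. On a further step of the class, the reaction energy at B3LYP-D3(BJ)/def2-SVP is estimated as the one at B3LYP/def2-SVP plus 8.0 kcal/mol; the margin is 1.4 kcal/mol (how far the span above reaches from its median); that margin is on the change of level alone. Applied to this step, the rule turns -3.5 kcal/mol into 4.5 kcal/mol (plus 8.0 kcal/mol), where B3LYP-D3(BJ)/def2-SVP gives 3.9 kcal/mol, a gap of 0.6 kcal/mol, inside the margin.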